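`C[c:2]1[n:4][n:10][cH:1][n:9][n:3]1.c1cncc([C:7]#[CH:6])c1`

In the azine ring, C2 carries a methyl group and C1 carries only a hydrogen. C2 sits between the ring nitrogens N3 and N4, and C1 sits between N9 and N10. In the alkyne, C7 carries the pyridyl ring and the terminal carbon C6 carries a hydrogen. The step as drawn is `C[c:2]1[n:4][n:10][cH:1][n:9][n:3]1.c1cncc([C:7]#[CH:6])c1>>C[C@@:2]12[N:4]=[N:10][C@@H:1]([N:9]=[N:3]1)[C:7](c1cccnc1)=[CH:6]2`. The step drawn here, read from left to right, is a Diels-Alder reaction of an azine with an alkyne. C2-C6 and C1-C7 are the two bonds that form, so the methyl-bearing carbon is paired with the terminal alkyne carbon and C1 with the carbon bearing the pyridyl ring. The drawn adduct is bicyclic: N3-N9 and N4-N10 stand as double bonds in its two bridges, and C6-C7 drops to a double bond.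

The forecaster reasoned that the methyl group would make C2 the poorer electrophile of the two ring carbons. It reasoned that C7 could stabilise developing charge through the pyridyl ring. The forecaster expected C1-C7 to change before C2-C6. The forecaster pictured a single stage with no intermediate. The forecaster reasoned that an alkyne would be a poor partner for the ring and that the pyridyl group would donate little, so it expected a barrier to match. It expected an early transition state with the forming bonds still long.

For what comes next, here the level is B3LYP-D3(BJ)/def2-SVP in the gas phase, energies are told in electronic energy and a barrier is measured from the complex of the two partners, save where something else is named. The charges are IAO charges and the bond orders are of Wiberg's kind, in the IAO basis. The two distances to follow are C2-C6 and C1-C7. 3% into the stretch of the path in which the bonds change, the electronic energy at B3LYP-D3(BJ)/def2-SVP in the gas phase stands at 12.8 kcal/mol above the complex of the two partners; C2-C6 is 2.52 Å long (bond order 0.07), C1-C7 is 2.65 Å long (0.05).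

Where does the transition state lie? The transition state lies at 41% of the stretch of the path in which the bonds change. The climb to that point comes out as a 24.0 kcal/mol barrier above the complex of the two partners, in electronic energy at ωB97M-V/def2-TZVP//B3LYP-D3(BJ)/def2-SVP in the gas phase, beside a 22.2 kcal/mol barrier above the complex of the two partners, in electronic energy at B3LYP-D3(BJ)/def2-SVP in the gas phase on the path's own profile. The blind forecast of 18.0 kcal/mol for the barrier in electronic energy above the complex of the two partners at B3LYP-D3(BJ)/def2-SVP in the gas phase turned out 4.2 kcal/mol too low. As for the position of this saddle point, the blind forecast that the transition state would be early holds: early or late is judged here by the bond orders: on average the two forming bonds have come 31% of their way at the transition state (early under 40%, late over 60%), which makes it early; the place on the way, in per cent of the stretch, is a second measure. The blind forecast that the path would run in one stage holds: the path has a single stage. On the sequence, the forecast that C1-C7 would change before C2-C6 along the path stays open: the calculation does not settle it.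

Then C2-C6 and C1-C7 come up again. 100% into the stretch of the path in which the bonds change, the electronic energy at B3LYP-D3(BJ)/def2-SVP in the gas phase stands at 22.3 kcal/mol below the complex of the two partners; C2-C6 is 1.54 Å long (bond order 0.99), C1-C7 is 1.56 Å long (0.96). From the point at 100% of that stretch the energy has 9.4 kcal/mol yet to fall to the minimum at the product end of the path. The calculation gives a reaction energy of -31.7 kcal/mol between the minima at the two ends of the path, in electronic energy at B3LYP-D3(BJ)/def2-SVP in the gas phase.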